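Student: What happens when this acetylated nitrogen compound meets nitroethene, and how far does the barrier differ from one setting to the next?

Tutor: Read the groups off the drawn reaction: `CC(=O)[N-:7][N+:1](C)=[CH2:9].O=[N+]([O-])[CH:5]=[CH2:2]>>CC(=O)[N:7]1[N:1](C)[CH2:9][CH2:2][C@H:5]1[N+](=O)[O-]`. On the left partner, N1 carries a methyl group and a formal positive charge, and a double bond joins it to the methylene carbon C9. Right beside N1 stands N7, with a formal negative charge and an acetyl group. On the right partner, C5 carries the nitro group and one hydrogen, and C2 is the methylene end of the carbon-carbon double bond. So the left partner brings a chain of three atoms, C9, N1 and N7, and the right partner brings two, C2 and C5. Joining the two ends of the chain to these two carbons closes a ring, and the drawing of the product settles which end meets which carbon. C9-C2 forms, and N7-C5 forms in the same step. C9-N1 drops to a single bond, and C2-C5 drops to a single bond. In the product N1 and N7 are both neutral: N1 holds its methyl group, N7 holds its acetyl group, and the nitro group stays on C5, right beside N7. The drawn product is a saturated five-membered ring of two neighbouring nitrogens and three carbons, with one stereocentre marked at its nitro-bearing carbon. The saddle point of this step has the endo shape. How high is it, and how far does that figure differ from setting to setting?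

Energies are electronic, at B3LYP-D3(BJ)/def2-SVP; the barrier is counted from the complex of the two partners; each number in a solvent rests on single points at the gas-phase geometries and is set against the gas phase; 0.5 kcal/mol or less counts as about the same. The calculation gives a barrier of 7.4 kcal/mol in the gas phase. In acetonitrile the conductor-like model lowers the barrier by 0.1 kcal/mol and SMD lowers it by 0.6 kcal/mol: the first counts as about the same as in the gas phase. In toluene the conductor-like model leaves the barrier unchanged to the tenth of a kcal/mol and SMD lowers it by 0.5 kcal/mol: both count as about the same as in the gas phase. In the conductor-like model the barrier comes out about the same in acetonitrile and in toluene: 0.1 kcal/mol apart. Charges are IAO charges. The labelled atoms are C9, N1 and N7 of the left partner and C2 and C5 of the right partner: C9-C2 and N7-C5 form between them, and C9-N1 and C2-C5 each drop to a single bond. At the transition state the labelled atoms bear 0.11 e less charge, signs aside, than at the reactant end of the path. Take 100 steps computed alike whose labelled atoms bear over 0.10 e less charge, signs aside, at the transition state: acetonitrile in the conductor-like model lowers the barrier in 31 of them, leaves it about the same in 36 and raises it in 33; this step is among the 36 with about the same barrier; in SMD acetonitrile lowers this step's barrier.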